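The two reactions differ in one group: the alkyne `[CH:1]#[C:5]C(F)F` of the difluoromethyl member carries a difluoromethyl group on C5, and the alkyne `[CH:1]#[C:5]C` of the methyl member carries a methyl group on that same atom. The partner is `C/[N:7]=[N+:8](\C)[N-:9]C(=O)CC#N` in both, a chain of three nitrogens, N7, N8 and N9, with a formal positive charge on N8 and a formal negative charge on N9. Two bonds form, N7-C1 and N9-C5, and these close a ring of five atoms. C1-C5 drops to a double bond, and N7-N8 drops to a single bond. The varied group therefore stands directly on an atom that gains a bond, C5, with C1 at the other end of the alkyne.

This change opens several questions. How high is the barrier with each group? How far has each new bond come at the transition state, and how evenly do the two change? Where does each step end?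

For the energies, unless something else is named, an energy here is an electronic energy at ωB97M-V/def2-TZVP on geometries from B3LYP-D3(BJ)/def2-SVP in the gas phase, and a barrier is counted from the separated molecules. In the calculation, going from the methyl member to the difluoromethyl member lowers the barrier in electronic energy above the separated molecules at ωB97M-V/def2-TZVP//B3LYP-D3(BJ)/def2-SVP in the gas phase by 4.3 kcal/mol, from 12.1 kcal/mol to 7.8 kcal/mol.

Now to the transition states, where the bond orders are of Wiberg's kind, in the IAO basis, at B3LYP-D3(BJ)/def2-SVP. The bond to ask about next is N9-C5, at the carbon that bears the group. Then comes N7-C1, at the carbon that bears hydrogen. Across the pair, the two members are about the same in the mean share of their change in bond order that the two forming bonds have made, the share of its change in bond order that N7-C1 has made and the share of its change in bond order that N9-C5 has made, all at the transition state. Within the difluoromethyl member, at the transition state of the difluoromethyl member, N7-C1 and N9-C5 are about equally far along.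

How evenly do the two new bonds change in each member? The synchronicity at the transition state of the methyl member, 0.86, is smaller than that at the transition state of the difluoromethyl member, 0.92. As for the place on the path, the transition state is early in both members.

Both steps end in a ring with a double bond between C1 and C5, `CN1C=C(C(F)F)N(C(=O)CC#N)N1C` for the difluoromethyl member and `CC1=CN(C)N(C)N1C(=O)CC#N` for the methyl member. Between these two products and their starting molecules, the reaction energy in electronic energy between the separate, relaxed molecules of the two sides at ωB97M-V/def2-TZVP//B3LYP-D3(BJ)/def2-SVP in the gas phase for the difluoromethyl member, -64.9 kcal/mol, is lower than that for the methyl member, -60.6 kcal/mol.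

Finally, the barrier in electronic energy above the separated molecules at B3LYP-D3(BJ)/def2-SVP in the gas phase for the methyl member, 5.8 kcal/mol, is higher than that for the difluoromethyl member, 2.0 kcal/mol.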